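`C/[CH:9]=[C:8](N)\[C:7](N)=[CH:5]\N`

Bonds that have to be made or reworked: C5-C9, C7-C5, C7-C8 and C8-C9, in `C/[CH:9]=[C:8](N)\[C:7](N)=[CH:5]\N>>C[CH:9]1[CH:5](N)[C:7](N)=[C:8]1N`. What changes in this step is this: a carbon-carbon bond forms, a carbon-carbon single bond becomes a double bond and two carbon-carbon double bonds become single bonds; the class of this step holds steps that start from one molecule, taken from a public data set and computed anew, that share one pattern of such changes with it. Of a structure only the changing bonds, and which of them have an atom in common, decide on membership; 10 non-hydrogen atoms is the largest member's size.

The reactant, for my notes: an open-chain diene with four carbons in a row, C9, C8, C7 and C5. It has one double bond between C8 and C9, another between C7 and C5, and the single bond C7-C8 joining them. C9 carries a methyl group and one hydrogen. C8 and C7 carry one amino group each. C5, at the far end of the row, carries an amino group and one hydrogen. The two ends of the row, C5 and C9, are the atoms that have to meet, and C5-C9 forms between them. C7-C5 drops to a single bond, C8-C9 drops to a single bond, and C7-C8 rises to a double bond. At the saddle point the reacting atoms form a ring of four atoms. The product is a cyclobutene, and its four-membered carbon ring is what's new. C5 and C9 are now saturated ring carbons, C5 with its amino group and hydrogen, C9 with its methyl group and hydrogen. The ring double bond has an amino group at each end.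

Both barriers are electronic energies in the gas phase, counted from the minimum at the reactant end of the path, on geometries from B3LYP-D3(BJ)/def2-SVP. This step's barrier is 33.3 kcal/mol at B3LYP/def2-SVP and 32.9 kcal/mol at B3LYP-D3(BJ)/def2-SVP: it moves by -0.4 kcal/mol. Over 388 steps of the class, computed alike, that change has a median of -0.5 kcal/mol; its middle eight tenths run from -1.2 kcal/mol to +0.1 kcal/mol: this step lies inside that span. In the median the class hardly moves, by -0.5 kcal/mol: what matters is the allowance; what carries over to a next step computed alike is the barrier at B3LYP/def2-SVP plus the class's median, with an allowance of 0.7 kcal/mol, as an estimate of the barrier at B3LYP-D3(BJ)/def2-SVP: it held in eight of ten or more of these steps. If nothing is added, this step's barrier at B3LYP/def2-SVP is 0.4 kcal/mol off the one at B3LYP-D3(BJ)/def2-SVP; the sum with the median, 32.8 kcal/mol, is 0.1 kcal/mol off, within the allowance. This step is itself among the 388 steps counted.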